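A: The step as drawn: `[CH2:5]1CC(NC(=O)c2[nH]cnc2-c2nc3ccccc3[nH]2)C1.c12C(=O)[N:9]([O:3])C(c2cccc1)=O>>C(=O)(NC1C[CH:5]C1)c1c(nc[nH]1)-c1[nH]c2ccccc2n1.C1([N:9](C(c2ccccc21)=O)[OH:3])=O`. First, the forecaster thought that O3 of the phthalimide oxyl would take H5 from C5 and leave a secondary carbon radical.

B: What class of step is that?

A: As drawn, the step is a hydrogen atom transfer to the phthalimide N-oxyl radical.

B: What did the forecaster have to go on?

A: The forecaster was shown the drawings, the changing bonds, the method and the questions, but no number.

B: What help would C5 get from the rest of the substrate?

A: The forecaster reasoned that C5 would get no direct help from the amide nitrogen or from any pi system. It expected the amide to mildly disfavour attack by an electrophilic oxygen radical. The forecaster judged the imidazole and benzimidazole units too distant to stabilise the forming radical.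

B: And the carbon-hydrogen bond itself?

A: The forecaster reasoned that cyclobutane carbon-hydrogen bonds should be stronger than ordinary secondary ones because the ring carbons would have more s character in those bonds. It expected the oxygen-hydrogen bond of the hydroxy imide to be only moderately strong, and it concluded that the step should be uphill.

B: What did that mean for the barrier?

A: The forecaster expected a barrier above that of cyclohexane-type positions. It reasoned that lost zero-point energy should lower the barrier, and it thought that tightening at the saddle point should raise the free energy somewhat.

B: And the transition state?

A: The forecaster reasoned that an uphill step should have a late transition state, with H5 closer to O3 than to C5.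

B: Now the calculation. What are its terms?

A: In the calculation, the measure is gas-phase free energy (low modes after Grimme, 1 atm and 298 K), from the partners' complex. A neural network potential named OrbMol v2 provided the structures and energies. The potential aims to copy ωB97M-V with def2-TZVPD. A small network taught on like steps at the potential's target DFT level adjusted the electronic energies and left the geometries unchanged.

B: How high does the barrier lie?

A: The step has an activation barrier of 24.1 kcal/mol. The blind guess of 20.0 kcal/mol for the barrier proved 4.1 kcal/mol too low. The barrier is counted from one arrangement and conformer of the partners, and a lower one is not ruled out.

B: And the overall energy of the step?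

A: The calculation assigns it an energy change of 16.5 kcal/mol, between the two end minima, with the products together as one complex.

B: What happens next to the hydrogen, on the oxyl's N9-O3 bond?

A: That bond shows N9-O3 at 1.25 Å at the reactant end of the path, an N9-O3 distance of 1.33 Å at the saddle and an N9-O3 distance of 1.36 Å at the product end of the path.

B: The breaking bond?

A: Its two values are a C5-H5 distance of 1.09 Å at the path's start and a C5-H5 distance of 1.33 Å in the transition structure. The forecast of 1.33 Å for C5-H5 proved right to the printed digit.

B: And the forming bond?

A: The optimised structures give H5-O3 measuring 0.98 Å at the path's product end and an H5-O3 distance of 1.19 Å in the transition state. The guess of 1.21 Å for H5-O3 ended up 0.02 Å too long. The drawing leaves out a hydrogen bond from a hydrogen on nitrogen that stays on its atom to a carbonyl oxygen (two bonds from N9), present at all three points. The thermal terms come from the uncorrected potential.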